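Let us begin with what the forecaster could see, and what not. On the board stood the two drawn reactants, the drawn product, the list of bonds that change, and the level and medium of the calculation. No energy, no length and no bond order was on view. To fix the names before we go on: partner A is `[H]/N=[C:4]1\CC[NH:5]1`, which bears C4 and N5, and partner B is `[CH2:1]=[CH2:6]`, which bears C1 and C6. The whole step is `[H]/N=[C:4]1\CC[NH:5]1.[CH2:1]=[CH2:6]>>N=[C:4]1CC[NH:5][CH2:6][CH2:1]1`. We can read the bookkeeping straight off the drawing. Partner A is a ring of four atoms with an imine nitrogen outside the ring on C4. In the product, `N=[C:4]1CC[NH:5][CH2:6][CH2:1]1`, the ring has six atoms. C1-C4 forms and C6-N5 forms. N5-C4 breaks. The two carbons of partner B end up between C4 and N5.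

Now the reasoning that came from the drawing alone. The forecaster reasoned that all the changes would happen in one event, with a ring bond taking part where a second double bond might otherwise stand. It thought that the orbitals should be poorly suited to such an insertion. The forecaster argued that partner B should offer no polarization and that C4 should be an electrophile of limited strength, so the barrier was expected to be large. On the geometry, the forecaster reasoned that the imine nitrogen should make C4 the site that attracts the alkene. It expected C1 to approach C4 while the ring bond stretched, and it expected N5 to pick up C6 afterwards. The forecaster concluded that the carbon-carbon contact should be the shorter of the two new contacts at the saddle point. The forecaster judged that charge along the way would find no stabilization, so it expected a saddle point midway, a central one.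

We turn to the optimised saddle point and ask where the atoms stand. The reacting atoms form a ring of four atoms there, and the structure carries a single imaginary frequency of 546i cm-1. We take the carbon-carbon contact to begin with, and the calculation finds C1-C4 at 2.51 Å at the transition state. On that distance, the forecast of 2.20 Å for C1-C4 was 0.31 Å too short. The other new contact is the one to nitrogen, and here the saddle point has C6-N5 at 1.63 Å. The forecast of 2.50 Å for C6-N5 was 0.87 Å too long. For the ring bond we set two ends side by side: the path starts with N5-C4 at 1.38 Å at the reactant end of the path, and the saddle point shows N5-C4 at 1.52 Å at the transition state.

How far has each bond come in its bond order? A word on conventions: the bond orders are of Wiberg's kind, in the IAO basis and the charges are IAO charges, at B3LYP-D3(BJ)/def2-SVP. In these terms, C6-N5 stands at 71% of its change in bond order at the transition state. For the carbon-carbon bond, C1-C4 stands at 18% of its change in bond order, and for the ring bond, N5-C4 stands at 27% of its change in bond order. As to sequence, along the path C1-C4 lags behind C6-N5, and along the path N5-C4 lags behind C6-N5. The blind forecast that C1 would approach C4 first, with N5 picking up C6 afterwards, does not hold. The charge tells us where the electrons of partner A go, because partner A has given up 0.31 e of charge at the transition state. We can follow it on one atom of partner B, with -0.28 e on C1 at the reactant end of the path and -0.64 e on C1 at the transition state. Over the whole set, on average the three forming and breaking bonds stand at 38% of their change in bond order. Regarding the place of the saddle point along the path, the blind forecast that the transition state would be central does not hold: the transition state is early.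

The energies remain. For these, the level is M06-2X/def2-TZVP//B3LYP-D3(BJ)/def2-SVP in the gas phase and the energies are given in electronic energy, unless something else is named; a barrier is counted from the complex of the two partners. What does it cost to bring the two partners into shape? The 13.7 kcal/mol of electronic energy to distort partner A, the 23.4 kcal/mol of electronic energy to distort partner B and the electronic interaction energy of 17.2 kcal/mol between them add up to the barrier of 54.3 kcal/mol in electronic energy above the separated molecules at B3LYP-D3(BJ)/def2-SVP in the gas phase. Between the two end points we find a reaction energy in electronic energy between the minima at the two ends of the path at M06-2X/def2-TZVP//B3LYP-D3(BJ)/def2-SVP in the gas phase that comes to -29.8 kcal/mol. The height that we asked about from the start comes out as a barrier of 59.6 kcal/mol in electronic energy above the complex of the two partners at M06-2X/def2-TZVP//B3LYP-D3(BJ)/def2-SVP in the gas phase. For this height, the blind forecast of 38.0 kcal/mol for the barrier in electronic energy above the complex of the two partners at M06-2X/def2-TZVP//B3LYP-D3(BJ)/def2-SVP in the gas phase was 21.6 kcal/mol too low.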